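Look at the drawing with me: `COC(=O)C[N+:3](=[CH2:6])[O-:1].C[CH:8]=[CH2:4]>>COC(=O)C[N:3]1[CH2:6][C@H:8](C)[CH2:4][O:1]1`. What sits on the reacting atoms? You see that N3 carries O1, C6 and a methylene that leads to the ester group. C6 is a bare methylene end. On the other partner, C8 bears the methyl group and C4 is a methylene end.

The step drawn here, read from left to right, is a 1,3-dipolar cycloaddition of a nitrone to an alkene.

Which bonds change as drawn? Two bonds form, C6-C8 and O1-C4. C6-N3 drops to a single bond, and C8-C4 drops to a single bond. The product holds a five-membered ring with nitrogen and oxygen side by side.

How high should the climb be? The forecaster reasoned that propene carried no conjugating group. It reasoned that a methylene insulated the ester from the nitrone. The forecaster concluded that neither frontier-orbital interaction would be strongly enhanced, and that the barrier would be the one typical of a simple alkene.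

And where should the step end? Two pi bonds would become two sigma bonds, and that trade should more than repay the lost dipole stabilisation of the nitrone. The forecaster assumed that entropy would temper nothing in an electronic energy.

Now you can turn to the calculation. Unless something else is named, barriers are counted from the separated molecules and given in electronic energy, in the gas phase, at ωB97M-V/def2-TZVP//B3LYP-D3(BJ)/def2-SVP.

How high is the climb, then? The calculation arrives at a 13.6 kcal/mol barrier in electronic energy above the separated molecules at ωB97M-V/def2-TZVP//B3LYP-D3(BJ)/def2-SVP in the gas phase. The blind forecast of 14.5 kcal/mol for the barrier in electronic energy above the separated molecules at ωB97M-V/def2-TZVP//B3LYP-D3(BJ)/def2-SVP in the gas phase came out 0.9 kcal/mol too high, which counts as a hit.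

What happens when you change the level and leave the geometries alone? Keeping the structures of the saddle point and of the minima on both sides as B3LYP-D3(BJ)/def2-SVP gave them, the barrier in electronic energy above the separated molecules in the gas phase is 7.6 kcal/mol at B3LYP-D3(BJ)/def2-SVP, 9.2 kcal/mol at M06-2X/6-31G(d), 13.3 kcal/mol at ωB97X-D/6-311+G(d,p) and 13.6 kcal/mol at ωB97M-V/def2-TZVP.

Now start from the geometry's own level and take one step at a time. Going from B3LYP-D3(BJ)/def2-SVP to M06-2X/6-31G(d)//B3LYP-D3(BJ)/def2-SVP, in electronic energy in the gas phase, raises the barrier, counted from the separated molecules, by 1.6 kcal/mol. Next, going from B3LYP-D3(BJ)/def2-SVP to ωB97X-D/6-311+G(d,p)//B3LYP-D3(BJ)/def2-SVP, in electronic energy in the gas phase, raises the barrier, counted from the separated molecules, by 5.7 kcal/mol.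

What does a continuum medium do to the climb? At B3LYP-D3(BJ)/def2-SVP, in electronic energy, a conductor-like polarizable continuum model of toluene in place of the gas phase raises the barrier, counted from the separated molecules, by 1.7 kcal/mol, and at B3LYP-D3(BJ)/def2-SVP, in electronic energy, the SMD (solvation model based on density) continuum model of toluene in place of the gas phase raises the barrier, counted from the separated molecules, by 1.7 kcal/mol. Now take the second medium: at B3LYP-D3(BJ)/def2-SVP, in electronic energy, a conductor-like polarizable continuum model of acetonitrile in place of the gas phase raises the barrier, counted from the separated molecules, by 3.3 kcal/mol, and at B3LYP-D3(BJ)/def2-SVP, in electronic energy, the SMD (solvation model based on density) continuum model of acetonitrile in place of the gas phase raises the barrier, counted from the separated molecules, by 2.9 kcal/mol.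

So where does the step lead? The path carries a -26.4 kcal/mol reaction energy in electronic energy between the minima at the two ends of the path at B3LYP-D3(BJ)/def2-SVP in the gas phase. It also shows a -31.3 kcal/mol reaction energy in electronic energy between the minima at the two ends of the path at ωB97M-V/def2-TZVP//B3LYP-D3(BJ)/def2-SVP in the gas phase. The two sides give a -35.1 kcal/mol reaction energy in electronic energy between the separate, relaxed molecules of the two sides at ωB97M-V/def2-TZVP//B3LYP-D3(BJ)/def2-SVP in the gas phase. The blind forecast of -32.0 kcal/mol for the reaction energy in electronic energy between the separate, relaxed molecules of the two sides at ωB97M-V/def2-TZVP//B3LYP-D3(BJ)/def2-SVP in the gas phase came out 3.1 kcal/mol too high.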